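The forecaster's first thought on seeing `[CH3:4][C:6](=[O:9])C(=O)[CH:5]=[O:7]` and `[CH2:4]=[C:6]1[O:9][C@@H:5]([OH:7])C1=O` was that a hydrogen would have to travel while a small ring closes. The drawn structures give the bookkeeping. H4 leaves the methyl carbon C4 and goes to the aldehyde oxygen O7. The ketone oxygen O9 binds the aldehyde carbon C5. The product has a ring of four atoms, made of C5, O9, C6 and the middle carbonyl carbon, with a methylene group outside the ring at C6 and a hydroxyl group on C5.

What did the forecaster make of the cost? The forecaster reasoned that a methyl hydrogen would be hard to remove with only the neighbouring ketone to help. It reasoned that a hydrogen passed around a cyclic array should carry a high intrinsic price. The forecaster argued that the small ring and the sacrifice of two carbonyl groups should place the product above the reactant in energy.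

Where would that put the saddle point? The forecaster concluded that the transition state should lie late, since the product was expected to be the less stable end. The forecaster pictured the bond from C4 to H4 as stretched there, and it thought that the contact of O9 with C5 would already be short.

Now to the optimised structures, geometry before energy. The reacting atoms form a ring of six atoms at the saddle point, and that point carries a single imaginary frequency of 231i cm-1. The methyl hydrogen starts from a C4-H4 distance of 1.10 Å at the reactant end of the path. At the top of the path the structure has a C4-H4 distance of 1.92 Å at the transition state. The forecast of 1.40 Å for C4-H4 was 0.52 Å too short.

Where has the hydrogen gone by then? The calculation places it beside its new partner, with an O7-H4 distance of 1.07 Å, against an O7-H4 distance of 0.97 Å at the product end of the path.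

How close is the ring closure? The finished four-membered ring has an O9-C5 distance of 1.47 Å. The saddle point shows an O9-C5 distance of 2.46 Å at the transition state. On this distance, the forecast of 1.90 Å for O9-C5 was 0.56 Å too short.

How do the bonds share the motion? A word on the measures is needed here: the bond orders are of Wiberg's kind, in the IAO basis and the charges are IAO charges, at B3LYP-D3(BJ)/def2-SVP. By these measures C4-H4 stands at 84% of its change in bond order at the transition state, and O7-H4 stands at 75% of its change in bond order. For the ring-closing contact, O9-C5 stands at 20% of its change in bond order. Along the path C4-H4 changes before O9-C5, and along the path C4-H4 and O7-H4 change together. The vibration that carries the molecule over the top tells of the same atoms: of the stretching of the three forming and breaking bonds in the imaginary mode, C4-H4 makes up 78%.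

Does the charge on the travelling hydrogen change? The analysis assigns a charge of 0.16 e on H4 at the reactant end of the path and a charge of 0.34 e on H4 at the transition state.

Which place on the path does all this amount to? On average the three forming and breaking bonds stand at 60% of their change in bond order. The blind forecast that the transition state would be late does not hold: the saddle point is central.

How high is the climb? The convention comes before the number: what follows is electronic energy at ωB97M-V/def2-TZVP on geometries from B3LYP-D3(BJ)/def2-SVP in the gas phase wherever nothing else is named, with each barrier counted from the minimum at the reactant end of the path. The two minima are separated by a reaction energy in electronic energy between the minima at the two ends of the path at ωB97M-V/def2-TZVP//B3LYP-D3(BJ)/def2-SVP in the gas phase that comes to 14.4 kcal/mol. The step has a 60.5 kcal/mol barrier in electronic energy above the minimum at the reactant end of the path at ωB97M-V/def2-TZVP//B3LYP-D3(BJ)/def2-SVP in the gas phase. Set against that height, the blind forecast of 50.0 kcal/mol for the barrier in electronic energy above the minimum at the reactant end of the path at ωB97M-V/def2-TZVP//B3LYP-D3(BJ)/def2-SVP in the gas phase was 10.5 kcal/mol too low.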